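`FC(F)(F)[C:6]#[N+:4][O-:7].C[C:1]1=[CH:8]CCCC1=O`

At the transition state the reacting atoms form a ring of five: C6, N4 and O7 from one partner, C1 and C8 from the other. Here is the methyl member as drawn: `FC(F)(F)[C:6]#[N+:4][O-:7].C[C:1]1=[CH:8]CCCC1=O>>C[C@:1]12C(=O)CCC[C@H:8]1[O:7][N:4]=[C:6]2C(F)(F)F`. Two bonds form, C6-C1 and O7-C8. C1-C8 drops to a single bond, and C6-N4 drops from a triple to a double bond. The drawn product has a five-membered ring fused to the old six-membered carbon ring, with the trifluoromethyl group on C6 and the original group still on C1.

For the methoxy member, swap the ring ketone `C[C:1]1=[CH:8]CCCC1=O` for `CO[C:1]1=[CH:8]CCCC1=O`; the partner `[O-][N+]#CC(F)(F)F` stays as it is. The one difference is the group on C1: methyl in one member, methoxy in the other. That group stands directly on an atom that gains a bond, and C1 is also the ring carbon joined to the carbonyl carbon. C8, the other alkene carbon, is its neighbour.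

Open questions for later me. What happens to the barrier when the group changes? Does the change show up at C6-C1, the bond that ends on the substituted carbon, at O7-C8, one atom further off, or at both?

Barrier now. Energies are given in electronic energy at ωB97M-V/def2-TZVP//B3LYP-D3(BJ)/def2-SVP in the gas phase and a barrier is counted from the separated molecules, unless something else is named. In the calculation, going from the methyl member to the methoxy member raises the barrier in electronic energy above the separated molecules at ωB97M-V/def2-TZVP//B3LYP-D3(BJ)/def2-SVP in the gas phase by 2.6 kcal/mol, from 11.3 kcal/mol to 13.9 kcal/mol.

Now the two saddle points side by side, one bond at a time. By bond order is meant the Wiberg bond order in the IAO basis, at B3LYP-D3(BJ)/def2-SVP. The changed group sits on C1. The bond to look at next is C6-C1. C6-C1 at the transition state of the methyl member, 2.25 Å, is shorter than that bond at the transition state of the methoxy member, 2.35 Å. Then O7-C8, the new bond at the other alkene carbon. In the optimised structures, O7-C8 at the transition state of the methyl member, 2.33 Å, is longer than that bond at the transition state of the methoxy member, 2.21 Å.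

How far has each bond come in bond order, member against member? The two members are about the same in the share of its change in bond order that C6-C1 has made and the share of its change in bond order that O7-C8 has made, all at the transition state. And inside the methoxy member, which new bond has come further? At the transition state of the methoxy member, O7-C8 and C6-C1 are about equally far along. Where along the path do the saddle points sit? The transition state is early in both members.

Where does the step end? For the two drawn products, the calculation finds that the reaction energy in electronic energy between the separate, relaxed molecules of the two sides at ωB97M-V/def2-TZVP//B3LYP-D3(BJ)/def2-SVP in the gas phase for the methyl member, -51.2 kcal/mol, is lower than that for the methoxy member, -47.9 kcal/mol.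

Keep a second pair of barriers beside the first two. In the geometry calculation, the barrier in electronic energy above the separated molecules at B3LYP-D3(BJ)/def2-SVP in the gas phase for the methyl member, 6.1 kcal/mol, and that for the methoxy member, 7.0 kcal/mol, are about the same.

Does the O7-C8 distance at the transition state go along with the barrier in this pair?

In this pair the lower barrier in electronic energy above the separated molecules at ωB97M-V/def2-TZVP//B3LYP-D3(BJ)/def2-SVP in the gas phase goes with the longer O7-C8 distance at the transition state.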